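What has to happen to the bonds in `CN1[CH2:6][CH:1]=[C:8](c2cccc(C(F)(F)F)c2)[CH2:5]1>>Cn1[cH:6][cH:1][c:8](-c2cccc(C(F)(F)F)c2)[cH:5]1.[H][H]`, and how high is the barrier of that step?

One bond has to be made, H6-H5, and two have to be broken, H6-C6 and C5-H5. The step drawn here, read from left to right, is a loss of dihydrogen from a five-membered ring (a 1,4-elimination across the ring).

Let us walk round the reactant. Its ring holds five atoms: the nitrogen, C6, C1, C8 and C5, in that order, and it closes from C5 back to the nitrogen. The nitrogen carries a methyl group and is bonded to both C6 and C5. These two ring carbons are methylene carbons: C6 bears H6 and one further hydrogen, and C5 bears H5 and one further hydrogen. Between them lies the one double bond of the ring, C1-C8. C1 bears a single hydrogen. C8 bears no hydrogen; it carries a phenyl ring with a trifluoromethyl group at the meta position. The phenyl ring and the methyl group stand outside the reacting atoms and appear unchanged on the product side.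

H6 and H5 sit on the two ring carbons bonded to the nitrogen, and they leave as one molecule, the dihydrogen on the product side. Three ring bonds change their order. C6-C1 rises to a double bond. C8-C5 rises to a double bond. C1-C8 drops to a single bond. The product is a pyrrole ring: new in it are the double bonds C6-C1 and C8-C5, and C6 and C5 now bear one hydrogen each.

The geometries come from B3LYP-D3(BJ)/def2-SVP; the barriers, electronic energies in the gas phase, count from the reactant at its lowest located minimum. The barrier of this step: 47.2 kcal/mol at B3LYP/def2-SVP; 45.7 kcal/mol at B3LYP-D3(BJ)/def2-SVP; the move, -1.5 kcal/mol. That move has a median of -1.5 kcal/mol in its class (149 steps computed alike) and runs from -2.1 kcal/mol to -0.9 kcal/mol in eight of ten: this step lies inside that span. What to allow for on a next step of this class computed alike: 0.6 kcal/mol around the barrier at B3LYP/def2-SVP with the class's median added, as in eight of ten or more of these steps. For this step too the sum came within the allowance: 45.7 kcal/mol, 0.0 kcal/mol from its barrier at B3LYP-D3(BJ)/def2-SVP.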